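`C[Si](C)(C)C[n:2]1[n:5][c:1](C)[o:8][c:6]1=O>>C[Si](C)(C)C[N-:2][N+:5]#[C:1]C.O=[C:6]=[O:8]`

`COc1ccccc1-[n:2]1[n:5][c:1](C)[o:8][c:6]1=O>>COc1ccccc1[N-:2][N+:5]#[C:1]C.O=[C:6]=[O:8]`

Read from left to right, both reactions drawn here are of one class: each is a loss of carbon dioxide from a 1,3,4-oxadiazol-2(3H)-one to a nitrile imine.

Both the (trimethylsilyl)methyl member and the 2-methoxyphenyl member start from the same five-membered ring, built of two nitrogen atoms, two carbon atoms and one oxygen atom. Around that ring the labelled atoms run N2, N5, C1, O8, C6 and back to N2. C1 carries a methyl group, and C6 carries an exocyclic carbonyl oxygen. In both reactions two bonds break, C1-O8 and N2-C6, and no new bond forms. The ring thereby opens into two molecules. O8 leaves with C6 and the carbonyl oxygen as carbon dioxide, in which C6-O8 is drawn as a double bond. The other product keeps the chain C1, N5, N2: C1-N5 is drawn there as a triple bond, N5 carries a formal positive charge and N2 a formal negative one.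

The one group that is changed stands on N2, an atom that loses a bond. In the (trimethylsilyl)methyl member N2 bears a methylene carbon, which is joined to a silicon atom with three methyl groups. In the 2-methoxyphenyl member N2 bears a phenyl ring directly, and the ring carbon next to the point of attachment carries a methoxy group. Each member keeps its group on N2 in the nitrile imine.

A gap is called only where it is larger than 1.0 kcal/mol; the zero of both barriers is the reactant at its lowest located minimum; all barriers here come from one level, B3LYP-D3(BJ)/def2-SVP, in the gas phase; each structure is optimised at B3LYP-D3(BJ)/def2-SVP, and the harmonic frequencies are computed on it at the same level; a free energy here means 298.15 K and an ideal gas at 1 atm for every molecule.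

In electronic energy the calculation gives 55.0 kcal/mol for the (trimethylsilyl)methyl member and 52.2 kcal/mol for the 2-methoxyphenyl member: the two lie 2.8 kcal/mol apart, and the 2-methoxyphenyl member has the lower barrier.

For the (trimethylsilyl)methyl member the barrier in free energy is 50.6 kcal/mol, for the 2-methoxyphenyl member it is 47.6 kcal/mol; the 2-methoxyphenyl member's is the lower by 3.0 kcal/mol.

With the change of the kind of energy the (trimethylsilyl)methyl member's barrier moves by -4.4 kcal/mol and the 2-methoxyphenyl member's by -4.6 kcal/mol: the gap (the 2-methoxyphenyl member's barrier less the (trimethylsilyl)methyl member's) goes from -2.8 kcal/mol to -3.0 kcal/mol and so moves by 0.2 kcal/mol.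

Among 86 counted pairs that 41 reactions of the class form, by size, the median move is 5.6 kcal/mol for a barrier and 0.5 kcal/mol for a gap, and eight gaps of ten move by 1.2 kcal/mol or less; of the 29 pairs whose gap is called in electronic energy, the order in free energy is the same in 28, the reverse in none and too close to call in 1; this pair is one of those counted.

When a further pair of the class is taken up, carry the gap over from electronic energy to free energy unchanged and allow 1.2 kcal/mol, which covers eight cases of ten; the barriers themselves move at least twice as far: 5.6 kcal/mol in the median against 0.5 kcal/mol; how true the harmonic treatment is lies outside these numbers.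

Worked on this pair: a move of 0.2 kcal/mol, within the allowance of 1.2 kcal/mol; and the order stands: the lower barrier is the 2-methoxyphenyl member's in electronic energy and in free energy.

How often such an estimate holds was counted on some computed cases of the class; for further cases it may hold less often.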